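Which bonds change when this ketene meets acetylene, and how high is the barrier?

Take the drawing first, and look at what sits at the reacting atoms: `FC(F)(F)[C:1]([CH:7]=[C:8]=[O:3])=[O:6].[CH:9]#[CH:2]>>FC(F)(F)[c:1]1[cH:7][c:8](=[O:3])[cH:2][cH:9][o:6]1`. On the left, C1 carries the trifluoromethyl group, and it is bonded to O6 and to C7. The step drawn here, read from left to right, is a [4+2] cycloaddition of an alpha-oxoketene with an alkyne to a 4H-pyran-4-one.

The first molecule, `[O:3]=[C:8]=[CH:7][C:1](=[O:6])C(F)(F)F`, holds a ketone and a ketene side by side. Its ketone part is the double bond from C1 to O6, with the trifluoromethyl group as one substituent on C1. C7 stands next to C1, bears one hydrogen, and is joined by a double bond to C8. C8 bears no hydrogen at all: its two neighbours are C7 and O3, with a double bond to each. Read along the chain, O6, C1, C7 and C8 make a run of four atoms, and the two ends of that run are O6 and C8. The second molecule, `[CH:9]#[CH:2]`, is acetylene: two carbons, C9 and C2, joined by a triple bond, each bearing one hydrogen and nothing else.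

Two new bonds join the molecules: O6-C9 forms at one end of the run, and C8-C2 forms at the other. Inside the run the bonds change order. O6-C1 drops to a single bond, C1-C7 rises to a double bond, and C7-C8 drops to a single bond. The triple bond C9-C2 drops to a double bond. O3 stays on C8 as drawn, a doubly bonded oxygen outside the run.

The product, `[O:3]=[c:8]1[cH:2][cH:9][o:6][c:1](C(F)(F)F)[cH:7]1`, has a new six-membered ring of O6, C1, C7, C8, C2 and C9, with O6 as its one ring oxygen. C1 keeps the trifluoromethyl group, C8 carries O3 as a ring carbonyl, and C7, C2 and C9 each bear one hydrogen.

B3LYP-D3(BJ)/def2-SVP for energies, geometries and harmonic frequencies alike, ideal gases at 298.15 K and 1 atm each; in this class two molecules meet at the saddle point, and barriers count from the separated molecules. Added here are the changes in zero-point energy and thermal enthalpy and the entropy term, which is minus the temperature times the change in entropy. This reaction's barrier: 13.1 kcal/mol in electronic energy, 24.7 kcal/mol in free energy; the correction is +11.6 kcal/mol. By itself the entropy term is +11.4 kcal/mol: two molecules that moved freely are one unit at the saddle point, and that motion is now vibration. 239 reactions of the class are counted: their median correction is +12.7 kcal/mol, and four of five run from +11.4 kcal/mol to +13.9 kcal/mol; here it lies inside that range. For a further reaction of the class: its electronic barrier plus 12.7 kcal/mol, margin 1.3 kcal/mol: enough in at least four of five counted reactions. Here: 13.1 kcal/mol plus 12.7 kcal/mol makes 25.8 kcal/mol, against 24.7 kcal/mol computed: 1.1 kcal/mol apart, inside the margin. B3LYP-D3(BJ)/def2-SVP puts this step's electronic barrier too low: on the same geometries ωB97M-V/def2-TZVP gives 21.0 kcal/mol.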